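The cyclobutyl member: `C1CC(/[N:7]=[CH:8]/[C:4]2=[C:1]([CH3:3])CCC2)C1>>C1CC([NH:7]/[CH:8]=[C:4]2/CCC[C:1]2=[CH2:3])C1`. The 2-chlorophenyl member: `Clc1ccccc1/[N:7]=[CH:8]/[C:4]1=[C:1]([CH3:3])CCC1>>Clc1ccccc1[NH:7]/[CH:8]=[C:4]1/CCC[C:1]1=[CH2:3]`. One class holds both reactions shown: taken from left to right as drawn, either one is a [1,5] sigmatropic shift of hydrogen from a methyl group, cis to the imine carbon and facing the lone pair of nitrogen, to the nitrogen of a 1-azadiene, giving a dienamine.

Both members are built on the same five-membered carbon ring, and the same atoms react in each. On the left-hand side, ring atoms C1 and C4 are joined by a double bond; C1 carries the methyl carbon C3, which holds H3, and C4 carries C8, the imine carbon, double-bonded to N7. On the right-hand side, C1 and C4 each carry an exocyclic double bond, C1 to a methylene end at C3 and C4 to C8, and N7 is an amine nitrogen bearing the former H3. The right-hand side therefore has a bond that the left-hand side lacks, H3-N7, and H3-C3 is gone. C3-C1 rises to a double bond. C4-C8 rises to a double bond. C1-C4 drops to a single bond. C8-N7 drops to a single bond.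

The one group that is changed is the group on N7, and it stands on that atom on both sides of each reaction. In the cyclobutyl member, N7 is bonded to a carbon of a saturated four-membered ring. In the 2-chlorophenyl member, N7 is bonded to a carbon of a benzene ring. The chlorine of that group sits further off, on the ring carbon next to the one bonded to N7.

Structures are not part of the comparison: reactants and products are those optimised at B3LYP-D3(BJ)/def2-SVP for both levels; what is compared throughout is the electronic reaction energy in the gas phase; both reaction energies are defined alike: the difference between the reactant and the product, each at its lowest located minimum, with the left-hand side subtracted; a difference of 1.0 kcal/mol or less is too close to call; above that, the lower reaction energy is the more negative or less positive one. Taken at B3LYP-D3(BJ)/def2-SVP, the reaction energy is 6.7 kcal/mol in the cyclobutyl member's case and 1.8 kcal/mol in the 2-chlorophenyl member's; the difference comes to 4.9 kcal/mol, and the lower value belongs to the 2-chlorophenyl member. At ωB97M-V/def2-TZVP the reaction energy of the cyclobutyl member is 7.9 kcal/mol and that of the 2-chlorophenyl member 4.6 kcal/mol; the difference comes to 3.3 kcal/mol, and the lower value belongs to the 2-chlorophenyl member. The difference, the 2-chlorophenyl member's reaction energy less the cyclobutyl member's, is itself a reaction energy: that of a formal exchange, the 2-chlorophenyl member's reaction run forwards and the cyclobutyl member's run backwards. The shifts from B3LYP-D3(BJ)/def2-SVP to ωB97M-V/def2-TZVP are +1.2 kcal/mol (the cyclobutyl member) and +2.8 kcal/mol (the 2-chlorophenyl member); the difference reads -4.9 kcal/mol at B3LYP-D3(BJ)/def2-SVP and -3.3 kcal/mol at ωB97M-V/def2-TZVP and so changes by 1.6 kcal/mol. In this class, where 163 pairs of 135 reactions are counted, the median sizes are 0.9 kcal/mol for the shift of a reaction energy and 0.7 kcal/mol for the change of a difference; in eight pairs out of ten the change stays at 1.6 kcal/mol or less; a lower member can be named at B3LYP-D3(BJ)/def2-SVP in 108 pairs: at ωB97M-V/def2-TZVP the same member is lower in 87, the other in 3, and the call is too close in 18; the pairs counted for the class include this pair. If a pair is a new one of this class, the difference at ωB97M-V/def2-TZVP can be put equal to the one at B3LYP-D3(BJ)/def2-SVP, a rule that is off by 1.6 kcal/mol or less eight times out of ten; in 87 of the 108 ranked pairs the lower member stays the same; a difference changes by 0.7 kcal/mol in the median, a reaction energy on its own shifts by 0.9 kcal/mol: more, though not twice as much; the accuracy of either level is not what these counts test. For this pair the rule is off by 1.6 kcal/mol, a miss within the 1.6 kcal/mol that covers eight pairs in ten; the 2-chlorophenyl member stays the lower member, at B3LYP-D3(BJ)/def2-SVP and at ωB97M-V/def2-TZVP.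

How often such an estimate holds was counted on some computed cases of the class; for further cases it may hold less often.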